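`C[SiH:4](C)[CH2:5][C:3](c1ccccc1F)=[O:7]`

Let me read the drawing first. Si4 carries two methyl groups and a hydrogen. C5 is a methylene between Si4 and C3. C3 bears the carbonyl oxygen O7 and an ortho-fluorophenyl ring. The reaction is `C[SiH:4](C)[CH2:5][C:3](c1ccccc1F)=[O:7]>>C[SiH:4](C)[O:7][C:3](c1ccccc1F)=[CH2:5]`.

I commit to the bonds. Si4-O7 forms and Si4-C5 breaks. C5-C3 rises to a double bond, and C3-O7 drops to a single bond. The step drawn here, read from left to right, is a 1,3-shift of a silyl group from carbon to oxygen.

Where does the energy go? The forecaster reasoned that a silicon-oxygen bond is far stronger than a silicon-carbon bond. It reasoned that the new carbon-carbon double bond would repay the lost carbonyl only in part. It also expected conjugation with the aryl ring to help that new bond. The step should therefore run clearly downhill. And the climb? The forecaster thought the small silicon could expand its coordination with ease. It reasoned that the silicon-carbon bond would still have to stretch a long way before the silicon-oxygen bond formed.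

Now I need a number. Barriers are counted from the reactant at its lowest located minimum; unless something else is named they are given in electronic energy, in the gas phase, at ωB97M-V/def2-TZVP//B3LYP-D3(BJ)/def2-SVP. The calculation finds a barrier of 28.8 kcal/mol in electronic energy above the reactant at its lowest located minimum at ωB97M-V/def2-TZVP//B3LYP-D3(BJ)/def2-SVP in the gas phase. The blind forecast of 30.0 kcal/mol for the barrier in electronic energy above the reactant at its lowest located minimum at ωB97M-V/def2-TZVP//B3LYP-D3(BJ)/def2-SVP in the gas phase came out 1.2 kcal/mol too high, which counts as a hit.

I change the kind of energy, one move at a time. Zero-point energy comes first, with a barrier of 27.5 kcal/mol in electronic energy with zero-point energy above the reactant at its lowest located minimum at ωB97M-V/def2-TZVP//B3LYP-D3(BJ)/def2-SVP in the gas phase. Enthalpy comes next, with a barrier of 27.3 kcal/mol in enthalpy above the reactant at its lowest located minimum at ωB97M-V/def2-TZVP//B3LYP-D3(BJ)/def2-SVP in the gas phase. Free energy then stands at a barrier of 27.9 kcal/mol in free energy (harmonic, 1 atm) above the reactant at its lowest located minimum at ωB97M-V/def2-TZVP//B3LYP-D3(BJ)/def2-SVP in the gas phase.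

The soft vibrations get a second treatment. The method after Grimme places each vibration's entropy between that of a harmonic oscillator and that of a free rotor, the softer the vibration the closer to the rotor, while zero-point energy and enthalpy stay harmonic. With it I reach a barrier of 27.7 kcal/mol in free energy (low modes after Grimme, 1 atm) above the reactant at its lowest located minimum at ωB97M-V/def2-TZVP//B3LYP-D3(BJ)/def2-SVP in the gas phase.

Now I switch the standard state. The harmonic route reads a barrier of 27.9 kcal/mol in free energy (harmonic, 1 M) above the reactant at its lowest located minimum at ωB97M-V/def2-TZVP//B3LYP-D3(BJ)/def2-SVP in the gas phase. The Grimme route reads a barrier of 27.7 kcal/mol in free energy (low modes after Grimme, 1 M) above the reactant at its lowest located minimum at ωB97M-V/def2-TZVP//B3LYP-D3(BJ)/def2-SVP in the gas phase.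

Next I hold the geometries still and change the method. Keeping the structures of the saddle point and of the minima on both sides as B3LYP-D3(BJ)/def2-SVP gave them, the barrier in electronic energy above the reactant at its lowest located minimum in the gas phase is 33.1 kcal/mol at B3LYP-D3(BJ)/def2-SVP, 31.2 kcal/mol at B3LYP/6-31G(d), 29.3 kcal/mol at M06-2X/def2-TZVP, 31.7 kcal/mol at PBE0-D3(BJ)/def2-SVP and 28.8 kcal/mol at ωB97M-V/def2-TZVP. I take the shifts one by one. In electronic energy in the gas phase, the change from B3LYP-D3(BJ)/def2-SVP to B3LYP/6-31G(d)//B3LYP-D3(BJ)/def2-SVP lowers the barrier, counted from the reactant at its lowest located minimum, by 1.9 kcal/mol. In electronic energy in the gas phase, the change from B3LYP-D3(BJ)/def2-SVP to PBE0-D3(BJ)/def2-SVP//B3LYP-D3(BJ)/def2-SVP lowers the barrier, counted from the reactant at its lowest located minimum, by 1.4 kcal/mol. In electronic energy in the gas phase, the change from B3LYP-D3(BJ)/def2-SVP to M06-2X/def2-TZVP//B3LYP-D3(BJ)/def2-SVP lowers the barrier, counted from the reactant at its lowest located minimum, by 3.8 kcal/mol.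

Solvent comes last. Going from the gas phase to a conductor-like polarizable continuum model of acetonitrile at B3LYP-D3(BJ)/def2-SVP, in electronic energy, moves the barrier, counted from the reactant at its lowest located minimum, by 0.4 kcal/mol, which counts as about the same, and going from the gas phase to the SMD (solvation model based on density) continuum model of acetonitrile at B3LYP-D3(BJ)/def2-SVP, in electronic energy, moves the barrier, counted from the reactant at its lowest located minimum, by 0.3 kcal/mol, which counts as about the same. Then I turn to the second solvent. Going from the gas phase to a conductor-like polarizable continuum model of toluene at B3LYP-D3(BJ)/def2-SVP, in electronic energy, moves the barrier, counted from the reactant at its lowest located minimum, by 0.2 kcal/mol, which counts as about the same, and going from the gas phase to the SMD (solvation model based on density) continuum model of toluene at B3LYP-D3(BJ)/def2-SVP, in electronic energy, moves the barrier, counted from the reactant at its lowest located minimum, by 0.4 kcal/mol, which counts as about the same.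

Where does the step lead? The path ends with a reaction energy in electronic energy between the minima at the two ends of the path at B3LYP-D3(BJ)/def2-SVP in the gas phase that comes to -5.4 kcal/mol. I also find a reaction energy in electronic energy between the minima at the two ends of the path at ωB97M-V/def2-TZVP//B3LYP-D3(BJ)/def2-SVP in the gas phase that comes to -8.1 kcal/mol. The calculation adds a reaction energy in electronic energy between the separate, relaxed molecules of the two sides at ωB97M-V/def2-TZVP//B3LYP-D3(BJ)/def2-SVP in the gas phase that comes to -8.1 kcal/mol. The blind forecast of -22.0 kcal/mol for the reaction energy in electronic energy between the separate, relaxed molecules of the two sides at ωB97M-V/def2-TZVP//B3LYP-D3(BJ)/def2-SVP in the gas phase came out 13.9 kcal/mol too low.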